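In `CC(C)(C)[CH:5]=[C:6]=O` a tert-butyl group sits directly on C5, beside one hydrogen, and C5 is double-bonded to C6. C6 carries no substituent of its own: its only other neighbour is an unlabelled oxygen, double-bonded to it. In `FC(F)(F)C=[C:9]=[O:4]` the trifluoromethyl group sits one atom away from C9, on an unlabelled carbon that also holds a hydrogen and is double-bonded to C9. C9 in turn is double-bonded to O4. Both molecules are ketenes, each with two double bonds in a row.

What do these two molecules become? The product is `CC(C)(C)[C@H:5]1[C:6](=O)[O:4]/[C:9]1=C/C(F)(F)F`. Its ring has four members, C5, C6, O4 and C9, in that order around the ring. The ring holds an ester group, with C6 as its carbonyl carbon, still double-bonded to the unlabelled oxygen, and O4 as its ring oxygen. The tert-butyl group stays on C5, which now has four different neighbours and is a stereocentre. C9 stays double-bonded to the carbon with the trifluoromethyl group, and that double bond now stands outside the ring.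

Which bonds change on the way there? Two bonds form. C5-C9 is the new carbon-carbon bond between the two molecules, and C6-O4 is the new carbon-oxygen bond that closes the ring. C5-C6 drops to a single bond. C9-O4 drops to a single bond. The double bond from C6 to its unlabelled oxygen and the double bond from C9 to its unlabelled carbon are drawn on both sides of the arrow.

What does each molecule bring to the ring? Each brings two adjacent ring atoms: C5 and C6 come from the molecule with the tert-butyl group, C9 and O4 from the molecule with the trifluoromethyl group. The tert-butyl group stands on a ring atom, and the trifluoromethyl group stands on a carbon outside the ring.

How high is the saddle point of this step? Energies are electronic, at B3LYP-D3(BJ)/def2-SVP; the barrier is counted from the complex of the two partners; each number in a solvent rests on single points at the gas-phase geometries and is set against the gas phase; 0.5 kcal/mol or less counts as about the same. The calculation gives this ring closure a barrier of 15.7 kcal/mol in the gas phase.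

The conductor-like model lowers the barrier by 6.7 kcal/mol in acetonitrile and lowers it by 3.6 kcal/mol in toluene. SMD lowers the barrier by 6.7 kcal/mol in acetonitrile and lowers it by 2.8 kcal/mol in toluene. For toluene SMD leaves the barrier 0.8 kcal/mol above the conductor-like model's, the larger of the two gaps between the models.

Charges are IAO charges. The labelled atoms are C5 and C6 of the molecule with the tert-butyl group and C9 and O4 of the molecule with the trifluoromethyl group, and at them C5-C9 and C6-O4 form, and C5-C6 and C9-O4 drop to single bonds. Signs aside, the labelled atoms bear 0.16 e more charge at the transition state than at the reactant end of the path. Take 100 steps computed alike whose labelled atoms bear over 0.10 e more charge, signs aside, at the transition state: acetonitrile in the conductor-like model lowers the barrier in 64 of them, leaves it about the same in 20 and raises it in 16; this step is among the 64 with the lower barrier; in SMD acetonitrile lowers this step's barrier.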